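`[H]/N=[CH:3]\[C:2](=N\[H])[CH:5](C)[CH:6]=O`

Four carbons make up the ring in which everything happens at the saddle point: C2, C3, C6 and C5. The starting material is `[H]/N=[CH:3]\[C:2](=N\[H])[CH:5](C)[CH:6]=O`. In it C2 is the carbon of one imine group and carries two carbon neighbours. One is C3, the carbon of the other imine group. The other is C5, which bears a methyl group and the aldehyde carbon C6. Read along the chain, the order is C3, C2, C5, C6, and the two ends are not joined to each other.

The products are `C[CH:5]=[C:2]=N` and `[H]/N=[CH:3]\[CH:6]=O`. To get there, C6-C3 forms as a new bond between the two chain ends. C2-C3 breaks and C5-C6 breaks. C5-C2 rises to a double bond. The aldehyde carbon and the imine carbon leave as one small molecule, and C5 and C2 stay behind with the methyl group and the remaining nitrogen. Two pairs of neighbours have swapped partners across a ring of four atoms.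

The saddle point and the minima on both sides of it were optimised at B3LYP-D3(BJ)/def2-SVP in the gas phase; the other levels are single points on those structures. A word on bookkeeping comes next: unless something else is named, an energy here is an electronic energy at B3LYP-D3(BJ)/def2-SVP in the gas phase, and a barrier is counted from the minimum at the reactant end of the path.

What a synthetic chemist wants to know from such a result is plain. How high is the climb to this four-carbon ring? And how far does the answer differ when the energy is taken at another level on these structures?

The differences are taken level by level, beginning with the differences themselves. For the next level in line, in electronic energy in the gas phase, the change from B3LYP-D3(BJ)/def2-SVP to M06-2X/def2-TZVP//B3LYP-D3(BJ)/def2-SVP moves the barrier, counted from the minimum at the reactant end of the path, by 0.8 kcal/mol, which counts as about the same. For the one after that, in electronic energy in the gas phase, the change from B3LYP-D3(BJ)/def2-SVP to ωB97M-V/def2-TZVP//B3LYP-D3(BJ)/def2-SVP raises the barrier, counted from the minimum at the reactant end of the path, by 2.1 kcal/mol.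

Now the heights themselves, in that order of levels: with the saddle point and the minima on both sides kept as optimised at B3LYP-D3(BJ)/def2-SVP, the barrier in electronic energy above the minimum at the reactant end of the path in the gas phase comes to 84.5 kcal/mol at B3LYP-D3(BJ)/def2-SVP, 85.3 kcal/mol at M06-2X/def2-TZVP and 86.5 kcal/mol at ωB97M-V/def2-TZVP.

What is left to ask is where the two fragments lie relative to the starting material. At the geometry's own level the calculation finds a 25.9 kcal/mol reaction energy in electronic energy between the minima at the two ends of the path at B3LYP-D3(BJ)/def2-SVP in the gas phase. Next in line stands a 26.0 kcal/mol reaction energy in electronic energy between the minima at the two ends of the path at M06-2X/def2-TZVP//B3LYP-D3(BJ)/def2-SVP in the gas phase. The last of the three levels yields a 27.1 kcal/mol reaction energy in electronic energy between the minima at the two ends of the path at ωB97M-V/def2-TZVP//B3LYP-D3(BJ)/def2-SVP in the gas phase.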